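I begin with the ring of atoms in which the bonds change, and I need the structures for it: `CC/[CH:8]=[CH:4]/[CH:7]=[CH2:9].CC(=O)/[CH:5]=[CH:3]/Cl>>CC[C@H:8]1[CH:4]=[CH:7][CH2:9][C@@H:3](Cl)[C@@H:5]1C(C)=O`. At the saddle point the reacting atoms form a ring of six atoms: C3, C5, C8, C4, C7 and C9. As drawn, from left to right, this step is a Diels-Alder reaction.

Now I read the drawing. C9 is the methylene end of the chain, and C8 carries the ethyl group. On the other molecule, C3 carries the chlorine and C5 the acetyl group. Two bonds form: C9-C3 and C8-C5. C3-C5 drops to a single bond. C9-C7 and C4-C8 each drop to a single bond. C7-C4 rises to a double bond. The saddle point is exo, with acetyl as the reference group, and s-cis.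

Now the geometry. The saddle point and the minima on both sides were optimised at B3LYP-D3(BJ)/def2-SVP. Every other level here is a single point on those geometries. The setting, unless another is named: electronic energy, B3LYP-D3(BJ)/def2-SVP, the gas phase, with a barrier measured from the separated molecules.

I put my questions down plainly. What does the dispersion term do to the barrier? What does a change of level do to it? How high is the barrier at each level? And what is the reaction energy at each?

I take the dispersion term alone. At B3LYP-D3(BJ)/def2-SVP, in electronic energy, the D3(BJ) dispersion term lowers the barrier, counted from the separated molecules, by 11.6 kcal/mol. Next I change both the functional and the basis set. From B3LYP-D3(BJ)/def2-SVP to M06-2X/def2-TZVP//B3LYP-D3(BJ)/def2-SVP the barrier, counted from the separated molecules, rises by 6.1 kcal/mol; both barriers are in electronic energy in the gas phase. Then I go back to the same basis set and change the functional. From B3LYP-D3(BJ)/def2-SVP to PBE0-D3(BJ)/def2-SVP//B3LYP-D3(BJ)/def2-SVP the barrier, counted from the separated molecules, falls by 1.6 kcal/mol; both barriers are in electronic energy in the gas phase.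

Now the barriers themselves, level by level. On the geometries optimised at B3LYP-D3(BJ)/def2-SVP, the saddle point's and those of the minima on both sides, the barrier in electronic energy above the separated molecules in the gas phase comes to 10.9 kcal/mol at B3LYP-D3(BJ)/def2-SVP, 22.5 kcal/mol at B3LYP/def2-SVP, 17.0 kcal/mol at M06-2X/def2-TZVP and 9.3 kcal/mol at PBE0-D3(BJ)/def2-SVP.

I turn to the two ends of the path, the separate reactants and the product `CC[C@H]1C=CC[C@@H](Cl)[C@@H]1C(C)=O`. I start with the level of the geometries, where the calculation gives a reaction energy of -45.4 kcal/mol in electronic energy between the separate, relaxed molecules of the two sides at B3LYP-D3(BJ)/def2-SVP in the gas phase. Next I write down a reaction energy of -33.7 kcal/mol in electronic energy between the separate, relaxed molecules of the two sides at B3LYP/def2-SVP//B3LYP-D3(BJ)/def2-SVP in the gas phase. Then comes a reaction energy of -44.7 kcal/mol in electronic energy between the separate, relaxed molecules of the two sides at M06-2X/def2-TZVP//B3LYP-D3(BJ)/def2-SVP in the gas phase. The last entry is a reaction energy of -54.7 kcal/mol in electronic energy between the separate, relaxed molecules of the two sides at PBE0-D3(BJ)/def2-SVP//B3LYP-D3(BJ)/def2-SVP in the gas phase.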